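Start with the drawing, `C[C:9]([N+](=O)[O-])=[CH2:6].FC(F)(F)[C:7](=[O:1])[O:5][OH:10]>>C[C@:9]1([N+](=O)[O-])[CH2:6][O:10]1.FC(F)(F)[C:7]([OH:1])=[O:5]`, and with what sits on the reacting atoms. On the alkene side, C9 carries a methyl group and a nitro group, and C6 is a methylene end with two hydrogens. The nitro group has a formal plus on its nitrogen and a formal minus on one of its oxygens, and that nitrogen is bonded directly to C9. On the other partner, C7 carries the trifluoromethyl group, a doubly bonded O1 and a singly bonded O5. O5 is bonded on to O10, and O10 holds H10, so a chain runs from the carbonyl carbon through two linked oxygens to a hydrogen.

What has to happen? O10 is the atom that changes partners. It starts with two bonds, one to O5 and one to H10, and it ends in a three-membered ring with C6 and C9. That takes two new carbon-oxygen bonds: C6-O10 forms and C9-O10 forms. C6-C9 drops to a single bond and remains as a side of the ring. O10-O5 breaks and O10-H10 breaks, so O10 gives up both of its old partners. H10 stays on the peroxy partner: H10-O1 forms, which places the hydrogen on the old carbonyl oxygen. On that same partner, O5-C7 rises to a double bond and C7-O1 drops to a single bond, so the two oxygens on C7 swap roles. One side ends as the carboxylic acid `[O:5]=[C:7]([OH:1])C(F)(F)F`, with the trifluoromethyl group still on C7. The other ends as `C[C@:9]1([N+](=O)[O-])[CH2:6][O:10]1`, with the methyl and nitro groups still on C9, now a stereocentre as drawn. Three bonds form, two break and three change order, all in the same step.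

How high is the climb for all this? Each number in a solvent rests on single points at the gas-phase geometries, in electronic energy at B3LYP-D3(BJ)/def2-SVP, and is set against the gas phase; the barrier is counted from the complex of the two partners; up to 0.5 kcal/mol counts as about the same. For the transfer of O10 to the alkene, the calculation finds a barrier of 23.8 kcal/mol in the gas phase. For acetonitrile, the conductor-like model lowers the barrier by 4.7 kcal/mol; SMD lowers it by 4.5 kcal/mol. For toluene, the conductor-like model lowers the barrier by 2.5 kcal/mol; SMD lowers it by 2.1 kcal/mol. Acetonitrile leaves the barrier 2.2 kcal/mol below where toluene leaves it, both in the conductor-like model. Charges are IAO charges. The named atoms are C6 and C9 of the alkene and C7, O1, O5, O10 and H10 of the other partner, and the bonds that change at them are C6-O10, C9-O10, H10-O1, O10-H10, O10-O5, O5-C7, C6-C9 and C7-O1. At the transition state the named atoms bear 0.19 e more charge, signs aside, than at the reactant end of the path. Take 100 steps computed alike whose named atoms bear over 0.10 e more charge, signs aside, at the transition state: acetonitrile in the conductor-like model lowers the barrier in 62 of them, leaves it about the same in 21 and raises it in 17; this step is among the 62 with the lower barrier; in SMD acetonitrile lowers this step's barrier.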